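`CO[C:4]1=[C:6](Cl)[CH2:8][N:9]=[N:7][CH2:2]1>>CO[C:4]([C:6](Cl)=[CH2:8])=[CH2:2].[N:9]#[N:7]`

`CO[C:4]1=[C:6](c2ccccn2)[CH2:8][N:9]=[N:7][CH2:2]1>>CO[C:4]([C:6](c1ccccn1)=[CH2:8])=[CH2:2].[N:9]#[N:7]`

One class holds both reactions shown: taken from left to right as drawn, either one is a retro-Diels-Alder loss of dinitrogen from a 3,6-dihydropyridazine to a diene.

The single change between the two structures is the group on C6: the chloro member carries a chlorine atom there, and the 2-pyridyl member carries a pyridine ring joined through the carbon beside its nitrogen. Each left-hand side is one molecule, a six-membered ring of four carbon atoms and two nitrogen atoms. In this ring C4 is double-bonded to C6 and bears a methoxy group, N7 is double-bonded to N9, and the methylene carbons C2 and C8 link C4 and C6 to the nitrogen atoms. Each right-hand side holds two molecules, an open-chain diene and dinitrogen. The bond changes are the same in both reactions. C8-N9 and C2-N7 break, so the ring is gone. N7-N9 rises to a triple bond, C8-C6 and C4-C2 each rise to a double bond, and C6-C4 drops to a single bond. On the left-hand side the changed group stands on a carbon of the C6-C4 double bond, next to C8, whose bond to nitrogen breaks. On the right-hand side it stands on C6, an inner carbon of the diene, between C4 and the methylene end C8.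

Structures are not part of the comparison: reactants and products are those optimised at B3LYP-D3(BJ)/def2-SVP for both levels; reaction energies are ranked with their signs, the more negative being the lower, and not ranked at 1.0 kcal/mol or less apart; a reaction energy is, for both members, the difference between the separate, relaxed molecules of the two sides, left-hand side subtracted from right-hand side; what is compared throughout is the electronic reaction energy in the gas phase.

For the reaction energy at M06-2X/def2-TZVP the calculation returns -42.5 kcal/mol for the chloro member and -38.7 kcal/mol for the 2-pyridyl member: the chloro member is lower in reaction energy by 3.8 kcal/mol.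

The chloro member's reaction energy at ωB97M-V/def2-TZVP amounts to -41.5 kcal/mol, the 2-pyridyl member's to -38.1 kcal/mol: the chloro member is lower in reaction energy by 3.4 kcal/mol.

On paper, the 2-pyridyl member's reaction forwards and the chloro member's backwards add up to an exchange, whose energy is the 2-pyridyl member's reaction energy less the chloro member's.

Putting ωB97M-V/def2-TZVP in place of M06-2X/def2-TZVP shifts the chloro member's reaction energy by +1.0 kcal/mol and the 2-pyridyl member's by +0.6 kcal/mol; the difference reads +3.8 kcal/mol at M06-2X/def2-TZVP and +3.4 kcal/mol at ωB97M-V/def2-TZVP and so changes by 0.4 kcal/mol.

Within the class (315 counted pairs from 253 reactions), signs aside, the median is 1.2 kcal/mol for a reaction energy's shift and 0.3 kcal/mol for a difference's change, and 0.6 kcal/mol bounds the change in eight pairs out of ten; of 227 pairs with a lower member at M06-2X/def2-TZVP, that member is still the lower at ωB97M-V/def2-TZVP in 211, the other one in none, and the call is too close in 16; this pair was itself counted.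

If the pair is a new one of this class, take the difference as it stands at M06-2X/def2-TZVP and use that value at ωB97M-V/def2-TZVP: eight pairs out of ten stay within 0.6 kcal/mol; the ranking is kept in 211 of 227 ranked pairs; the 0.3 kcal/mol of a difference compares with 1.2 kcal/mol for a reaction energy on its own: at least double; the counts compare one setting with the other and give no verdict on either level.

Held against that rule, this pair's difference changes by 0.4 kcal/mol, within the rule's 0.6 kcal/mol; and the chloro member keeps the lower reaction energy from M06-2X/def2-TZVP to ωB97M-V/def2-TZVP.

How often such an estimate holds was counted on some computed cases of the class; for further cases it may hold less often.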